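`C=C[C:4](C(=O)OC)=[N+:5]=[N-:2].FC(F)(F)[C:9]#[CH:6]>>C=C[C@@:4]1(C(=O)OC)[N:5]=[N:2][C:9](C(F)(F)F)=[CH:6]1`

`CC[C:4](C(=O)OC)=[N+:5]=[N-:2].FC(F)(F)[C:9]#[CH:6]>>CC[C@:4]1(C(=O)OC)[N:5]=[N:2][C:9](C(F)(F)F)=[CH:6]1`

Taken from left to right as drawn, the one reaction is a 1,3-dipolar cycloaddition of a diazo compound to an alkyne and so is the other.

Both reactions start from the same alkyne, `[CH:6]#[C:9]C(F)(F)F`, with a hydrogen on C6 and the trifluoromethyl group on C9, and both diazo compounds carry a methyl ester on C4. The left-hand side of the vinyl member pairs that alkyne with `C=C[C:4](C(=O)OC)=[N+:5]=[N-:2]`; the left-hand side of the ethyl member pairs it with `CC[C:4](C(=O)OC)=[N+:5]=[N-:2]`. Each diazo compound has the chain C4, N5, N2, with a formal plus charge on N5 and a formal minus charge on N2. On the right-hand side, the two molecules have become one: `C=C[C@:4]1(C(=O)OC)[CH:6]=[C:9](C(F)(F)F)[N:2]=[N:5]1` in the vinyl member and `CC[C@@:4]1(C(=O)OC)[CH:6]=[C:9](C(F)(F)F)[N:2]=[N:5]1` in the ethyl member. Each product has a ring of five atoms, C4, N5, N2, C9 and C6, and carries no formal charges. Two new bonds close that ring: C4-C6 forms and N2-C9 forms. C4-N5 drops to a single bond, and C6-C9 drops to a double bond. Every atom on the left-hand side reappears on the right-hand side.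

The one group changed from member to member is the vinyl or ethyl group. It sits directly on C4, an atom whose bonds change, on both sides of each reaction: on the left-hand side on the diazo carbon, on the right-hand side on the ring carbon bonded to N5 and C6.

Lower means further towards the negative; at 1.0 kcal/mol or less apart, two reaction energies are too close to call; the reaction energies compared are electronic ones, for the gas phase; reactants and products keep the structures optimised at B3LYP-D3(BJ)/def2-SVP, at whichever level their energy is computed; either member's reaction energy is a difference between the separate, relaxed molecules of the two sides: right-hand side less left-hand side.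

For the reaction energy at B3LYP-D3(BJ)/def2-SVP the calculation returns -42.5 kcal/mol for the vinyl member and -49.7 kcal/mol for the ethyl member; the two differ by 7.2 kcal/mol, with the ethyl member the lower.

The reaction energies at ωB97M-V/def2-TZVP are -46.3 kcal/mol (the vinyl member) and -52.8 kcal/mol (the ethyl member): the ethyl member is lower in reaction energy by 6.5 kcal/mol.

Run the ethyl member's reaction forwards and the vinyl member's backwards, on paper: the energy of that exchange is the ethyl member's reaction energy less the vinyl member's.

The step from B3LYP-D3(BJ)/def2-SVP to ωB97M-V/def2-TZVP changes the reaction energy of the vinyl member by -3.8 kcal/mol and that of the ethyl member by -3.1 kcal/mol: the difference goes from -7.2 kcal/mol to -6.5 kcal/mol, a change of 0.7 kcal/mol.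

For 329 pairs from 315 reactions of the class, 0.5 kcal/mol is the median size of a difference's change, 2.5 kcal/mol that of a reaction energy's shift; in eight pairs out of ten the change is 1.6 kcal/mol or less; ranking is possible at B3LYP-D3(BJ)/def2-SVP for 261 pairs: at ωB97M-V/def2-TZVP the ranking comes out the same in 236, opposite in 6, too close to call in 19; that count includes this pair.

If a further pair from the class is to be judged, take the difference as it stands at B3LYP-D3(BJ)/def2-SVP and use that value at ωB97M-V/def2-TZVP: eight pairs out of ten stay within 1.6 kcal/mol; the ranking is kept in 236 of 261 ranked pairs; one reaction energy alone shifts by 2.5 kcal/mol in the median, at least double the 0.5 kcal/mol of a difference; what is measured is the change of level, not the error of either level.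

Held against that rule, this pair's difference changes by 0.7 kcal/mol, within the rule's 1.6 kcal/mol; at B3LYP-D3(BJ)/def2-SVP as at ωB97M-V/def2-TZVP, the lower reaction energy belongs to the ethyl member.

How often such an estimate holds was counted on some computed cases of the class; for further cases it may hold less often.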